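The ring in which the bonds change has six reacting atoms, and the transition state is exo in both reactions of this pair. For the pentafluorophenyl member the reaction is `FC(F)(F)[C:5]([CH:2]=[CH2:7])=[CH2:6].Fc1c(F)c(F)c(C[CH:4]=[O:1])c(F)c1F>>Fc1c(F)c(F)c(C[C@@H:4]2[CH2:7][CH:2]=[C:5](C(F)(F)F)[CH2:6][O:1]2)c(F)c1F`. The diene `FC(F)(F)[C:5]([CH:2]=[CH2:7])=[CH2:6]` brings C7, C2, C5 and C6 into the ring, and the aldehyde `Fc1c(F)c(F)c(C[CH:4]=[O:1])c(F)c1F` brings C4 and O1. Two bonds form, C7-C4 and C6-O1. C4-O1 drops to a single bond, C7-C2 drops to a single bond, C5-C6 drops to a single bond, and C2-C5 rises to a double bond.

The 3-fluorophenyl member has the same diene and the aldehyde `Fc1cccc(C[CH:4]=[O:1])c1`. The one change lies in the aryl ring, with five fluorine atoms in one member and a single fluorine atom in the other. This aryl ring carries none of the reacting atoms. The methylene group bonded to C4 is a neighbour of the ring of six, and the aryl ring stands on that methylene group, one atom further off.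

What does an exchange at that distance do to the barrier? For the energies that answer this, energies are given in electronic energy at ωB97M-V/def2-TZVP//B3LYP-D3(BJ)/def2-SVP in the gas phase and a barrier is counted from the separated molecules, unless something else is named. In the calculation, going from the 3-fluorophenyl member to the pentafluorophenyl member raises the barrier in electronic energy above the separated molecules at ωB97M-V/def2-TZVP//B3LYP-D3(BJ)/def2-SVP in the gas phase by 2.1 kcal/mol, from 23.1 kcal/mol to 25.2 kcal/mol.

Now the transition states. The change stands closest to C4, and the bond to ask about is C7-C4, then C6-O1 at the oxygen of the same carbonyl group. How far has each bond come in each member, and how evenly do the two change? For this comparison, by bond order is meant the Wiberg bond order in the IAO basis, at B3LYP-D3(BJ)/def2-SVP. Setting the two saddle points side by side, the two members are about the same in the mean share of their change in bond order that the two forming bonds have made, the share of its change in bond order that C7-C4 has made, the share of its change in bond order that C6-O1 has made and the synchronicity, all at the transition state.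

Where on the path do these saddle points stand? The computed path places them plainly: the transition state is central in both members.

The step ends at `Fc1c(F)c(F)c(C[C@@H]2CC=C(C(F)(F)F)CO2)c(F)c1F` for the pentafluorophenyl member and at `Fc1cccc(C[C@H]2CC=C(C(F)(F)F)CO2)c1` for the 3-fluorophenyl member. For these two end points, the reaction energy in electronic energy between the separate, relaxed molecules of the two sides at ωB97M-V/def2-TZVP//B3LYP-D3(BJ)/def2-SVP in the gas phase for the 3-fluorophenyl member, -30.9 kcal/mol, and that for the pentafluorophenyl member, -31.3 kcal/mol, are about the same.

The geometries themselves come with energies of their own, and the pair can be read there as well. At the level of the geometry optimisation, the barrier in electronic energy above the separated molecules at B3LYP-D3(BJ)/def2-SVP in the gas phase for the 3-fluorophenyl member, 17.1 kcal/mol, is lower than that for the pentafluorophenyl member, 20.1 kcal/mol.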